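Notes to self on this cycloaddition. What the forecaster could see: the two drawn reactants, the drawn product, which bonds change, and at which level and in which medium the barrier was wanted. What it could not see: any computed energy, length, bond order or charge.

The structures, so I have them later. The whole step is `C[N-:8][N+:6]#[C:5]C(F)(F)F.CO[CH:2]=[CH2:7]>>CO[C@@H:2]1[C:5](C(F)(F)F)=[N:6][N:8](C)[CH2:7]1`. Naming: partner A is `C[N-:8][N+:6]#[C:5]C(F)(F)F`, which bears C5, N6 and N8, and partner B is `[CH2:7]=[CH:2]OC`, which bears C2 and C7. In partner A the trifluoromethyl group sits on C5 and a methyl group on N8, with N6 between them. In partner B the methoxy group sits on C2, and C7 is the methylene end. Two bonds form, C5-C2 and N8-C7, and none breaks. The product `CO[C@H:2]1[CH2:7][N:8](C)[N:6]=[C:5]1C(F)(F)F` has a five-membered ring built from C2, C5, N6, N8 and C7.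

Now the forecast, retold briefly. The forecaster reasoned that a step which only makes bonds should release a lot of energy. From that it expected a transition state close to the reactants, with both new bonds still long. The forecaster thought the trifluoromethyl group would make the carbon end of partner A hungry for electrons. It thought the methoxy group would push electron density into the alkene, mainly toward the methylene end. To the forecaster the natural pairing would join the carbon end of partner A to that methylene end, and the pairing asked about would be the mismatched one. It therefore expected a barrier somewhat above that of the best path, yet kept small by how reactive it judged both partners to be. On the two new bonds, the forecaster reasoned that the carbon-carbon contact should be the tighter one at the saddle point and that the carbon-nitrogen contact should be the longer one.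

On to the calculation, geometry before energy. The reacting atoms form a ring of five atoms at the saddle point, and along the path the bonds change in one stage. The optimised saddle point has C5-C2 at 2.26 Å at the transition state. For that carbon-carbon distance, the forecast of 2.25 Å for C5-C2 came out 0.01 Å too short, which counts as a hit. The second contact comes out as N8-C7 at 2.41 Å. The forecast of 2.40 Å for N8-C7 came out 0.01 Å too short, which counts as a hit. For reference, the finished ring has C5-C2 at 1.52 Å at the product end of the path and N8-C7 at 1.46 Å.

How far along are the bonds? One convention to fix here: by bond order is meant the Wiberg bond order in the IAO basis, by charge the IAO charge, at B3LYP-D3(BJ)/def2-SVP. In those terms, C5-C2 has covered 28% of the way to its product bond order at the transition state, and N8-C7 has covered 24% of the way to its product bond order. Averaged, the two forming bonds have made 26% of their change in bond order on average. I also noted a synchronicity of 0.93 at the transition state. As to where the saddle point lies on the path, the blind forecast that the transition state would be early holds: the saddle point is early.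

Energies next, and their convention: the level is ωB97M-V/def2-TZVP//B3LYP-D3(BJ)/def2-SVP in the gas phase and the energies are given in electronic energy, unless something else is named; a barrier is counted from the separated molecules. The overall step comes with a -68.6 kcal/mol reaction energy in electronic energy between the separate, relaxed molecules of the two sides at ωB97M-V/def2-TZVP//B3LYP-D3(BJ)/def2-SVP in the gas phase. Splitting the climb at the geometry level into its parts, the 14.5 kcal/mol of electronic energy to distort partner A, the 4.3 kcal/mol of electronic energy to distort partner B and the electronic interaction energy of -14.2 kcal/mol between them add up to the barrier of 4.6 kcal/mol in electronic energy above the separated molecules at B3LYP-D3(BJ)/def2-SVP in the gas phase. The value to remember is a barrier of 10.5 kcal/mol in electronic energy above the separated molecules at ωB97M-V/def2-TZVP//B3LYP-D3(BJ)/def2-SVP in the gas phase. Against this number, the blind forecast of 11.0 kcal/mol for the barrier in electronic energy above the separated molecules at ωB97M-V/def2-TZVP//B3LYP-D3(BJ)/def2-SVP in the gas phase came out 0.5 kcal/mol too high, which counts as a hit.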